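What could the forecaster see? The two reactants, `C[CH:1]=[CH2:8]` and `CC[C:4](=O)[C:9]#N`, the product `CC[C:4](=O)[CH2:8][CH:1](C)[C:9]#N`, and the list of bonds that change. It saw no number. I begin from the same drawings.

I read the structures. In propene, C1 carries the methyl group and C8 is the methylene end. In the other reactant, C4 is the carbonyl carbon and C9 is the cyano carbon, and the two are bonded. In the product, C4 is bonded to C8 and C9 is bonded to C1. So C8-C4 forms, C1-C9 forms, and C4-C9 breaks. C1-C8 drops to a single bond. The four reacting atoms make a ring of four carbons at the saddle point. That much is plain reading.

Now the forecast. The forecaster reasoned that a four-carbon ring offers no helpful orbital match. It thought the acyl fragment would act as the electrophile and the cyano fragment as the nucleophile. Even with that polarization, it expected a costly step, since a strong sigma bond would have to break with no catalyst at hand. On the geometry, the forecaster reasoned that C4-C9 should be stretched but not broken, because the cyano carbon would need partial release before it could reach C1. It expected C8-C4 to be the longer of the two, since the carbonyl carbon would approach the alkene from a distance. The forecaster judged the reaction roughly thermoneutral to moderately exothermic, so it expected a central transition state.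

I turn to the calculation, geometry before energy. The saddle point shows C1-C9 at 2.23 Å and C8-C4 at 1.74 Å and C4-C9 at 1.90 Å at the transition state. On the two bonds at the carbonyl carbon: C4-C9 at the transition state, 1.90 Å, is longer than C8-C4, 1.74 Å. The forecast that C8-C4 would be the longer of the two does not hold.

How far has each bond changed? A word on the measure: the bond orders are of Wiberg's kind, in the IAO basis and the charges are IAO charges, at B3LYP-D3(BJ)/def2-SVP on the data set's geometries. On the two new bonds: C8-C4 stands at 67% of its change in bond order at the transition state, and C1-C9 stands at 21% of its change in bond order. On the bond that breaks: C4-C9 stands at 50% of its change in bond order. On the average: the three forming and breaking bonds have made 46% of their change in bond order on average. The calculation also gives a synchronicity of 0.73 at the transition state.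

Now I need energies, and a convention for them: what follows is electronic energy at B3LYP-D3/TZVP in the gas phase wherever nothing else is named, with each barrier counted from the separate reactants, each as the data set optimised it on its own. The RGD1 data set reports no path followed from this saddle point at a DFT level; it assigned the saddle point to this reaction with a trained classifier; the energies, at B3LYP-D3/TZVP, are the set's own, and the bond orders and charges are ours, at B3LYP-D3(BJ)/def2-SVP on the set's geometries. The calculation gives a barrier of 48.1 kcal/mol in electronic energy at B3LYP-D3/TZVP in the gas phase (above the separate reactants, each as the data set optimised it on its own). For the two sides it gives a -31.4 kcal/mol reaction energy in electronic energy at B3LYP-D3/TZVP in the gas phase (between the molecules of the two sides, each as the data set optimised it on its own). For the way back it gives a reverse barrier in electronic energy at B3LYP-D3/TZVP in the gas phase (above the product as the data set optimised it on its own) that comes to 79.5 kcal/mol.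

I go through the verdicts one at a time. On the new bond at the carbonyl carbon: the blind forecast of 2.20 Å for C8-C4 at the transition state is 0.46 Å longer than the calculated value. On the breaking bond: the forecast of 2.10 Å for C4-C9 is 0.20 Å longer than the calculated value. On the height: the blind forecast of 45.0 kcal/mol for the barrier in electronic energy at B3LYP-D3/TZVP in the gas phase (above the separate reactants, each as the data set optimised it on its own) lies 3.1 kcal/mol under the calculated value. On the position of the saddle point: the blind forecast that the transition state would be central holds: this is a central transition state.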